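`O=[N+]([O-])c1ccc([C@@:1]2(C(F)(F)F)[CH2:9][C:5](=O)[O:2]2)cc1`

C1 bears a trifluoromethyl group and a para-nitrophenyl group, besides its ring neighbours O2 and C9. C9 is a methylene group bonded to the carbonyl carbon C5, and C5 is bonded in turn to O2. The lactone ring has four members. The step as drawn is `O=[N+]([O-])c1ccc([C@@:1]2(C(F)(F)F)[CH2:9][C:5](=O)[O:2]2)cc1>>O=[C:5]=[O:2].O=[N+]([O-])c1ccc([C:1](C(F)(F)F)=[CH2:9])cc1`. As drawn, from left to right, this step is a loss of carbon dioxide from a beta-lactone ([2+2] cycloreversion to an alkene). Two bonds break, C1-O2 and C9-C5. In the products, C9-C1 rises to a double bond in the alkene and O2-C5 rises to a double bond in carbon dioxide.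

The forecaster pictured positive charge building on C1 as the C1-O2 bond stretched. An aryl group would ordinarily spread that charge, but the para nitro group should pull electron density away. The trifluoromethyl group on C1 should also work against that charge, and the methylene C9 would offer no help. The forecaster concluded that both groups should hold the barrier up. For the overall energy, opening the ring and forming carbon dioxide should make the step downhill, but losing two sigma bonds should temper that.

What follows is electronic energy at ωB97M-V/def2-TZVP on geometries from B3LYP-D3(BJ)/def2-SVP in the gas phase wherever nothing else is named, with each barrier counted from the reactant at its lowest located minimum. The calculation finds a 47.5 kcal/mol barrier in electronic energy above the reactant at its lowest located minimum at ωB97M-V/def2-TZVP//B3LYP-D3(BJ)/def2-SVP in the gas phase. The blind forecast of 40.0 kcal/mol for the barrier in electronic energy above the reactant at its lowest located minimum at ωB97M-V/def2-TZVP//B3LYP-D3(BJ)/def2-SVP in the gas phase lies 7.5 kcal/mol under the calculated value.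

Next comes the kind of energy. Zero-point energy is the vibrational energy that a molecule retains in its lowest vibrational state. With that term included, the saddle point stands at a 45.2 kcal/mol barrier in electronic energy with zero-point energy above the reactant at its lowest located minimum at ωB97M-V/def2-TZVP//B3LYP-D3(BJ)/def2-SVP in the gas phase. Enthalpy brings a 45.5 kcal/mol barrier in enthalpy above the reactant at its lowest located minimum at ωB97M-V/def2-TZVP//B3LYP-D3(BJ)/def2-SVP in the gas phase. Free energy gives a 44.8 kcal/mol barrier in free energy (harmonic, 1 atm) above the reactant at its lowest located minimum at ωB97M-V/def2-TZVP//B3LYP-D3(BJ)/def2-SVP in the gas phase. The treatment of the low modes gives a 44.9 kcal/mol barrier in free energy (low modes after Grimme, 1 atm) above the reactant at its lowest located minimum at ωB97M-V/def2-TZVP//B3LYP-D3(BJ)/def2-SVP in the gas phase. The change of standard state brings a 44.8 kcal/mol barrier in free energy (harmonic, 1 M) above the reactant at its lowest located minimum at ωB97M-V/def2-TZVP//B3LYP-D3(BJ)/def2-SVP in the gas phase and a 44.9 kcal/mol barrier in free energy (low modes after Grimme, 1 M) above the reactant at its lowest located minimum at ωB97M-V/def2-TZVP//B3LYP-D3(BJ)/def2-SVP in the gas phase.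

The next question is the level of theory. With the saddle point and the minima on both sides kept as optimised at B3LYP-D3(BJ)/def2-SVP, the barrier in electronic energy above the reactant at its lowest located minimum in the gas phase comes to 39.8 kcal/mol at B3LYP-D3(BJ)/def2-SVP, 48.1 kcal/mol at M06-2X/6-311+G(d,p), 46.3 kcal/mol at ωB97X-D/6-311+G(d,p), 49.4 kcal/mol at ωB97X-D/def2-SVP and 47.5 kcal/mol at ωB97M-V/def2-TZVP. Taking the geometry's own level as the reference, in electronic energy in the gas phase, the change from B3LYP-D3(BJ)/def2-SVP to M06-2X/6-311+G(d,p)//B3LYP-D3(BJ)/def2-SVP raises the barrier, counted from the reactant at its lowest located minimum, by 8.3 kcal/mol. In the same comparison, in electronic energy in the gas phase, the change from B3LYP-D3(BJ)/def2-SVP to ωB97X-D/6-311+G(d,p)//B3LYP-D3(BJ)/def2-SVP raises the barrier, counted from the reactant at its lowest located minimum, by 6.5 kcal/mol. In electronic energy in the gas phase, the change from B3LYP-D3(BJ)/def2-SVP to ωB97X-D/def2-SVP//B3LYP-D3(BJ)/def2-SVP raises the barrier, counted from the reactant at its lowest located minimum, by 9.6 kcal/mol.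

Continuum solvent comes last. Going from the gas phase to a conductor-like polarizable continuum model of toluene at B3LYP-D3(BJ)/def2-SVP, in electronic energy, lowers the barrier, counted from the reactant at its lowest located minimum, by 1.2 kcal/mol, while going from the gas phase to the SMD (solvation model based on density) continuum model of toluene at B3LYP-D3(BJ)/def2-SVP, in electronic energy, lowers the barrier, counted from the reactant at its lowest located minimum, by 1.2 kcal/mol. In the same way, going from the gas phase to a conductor-like polarizable continuum model of acetonitrile at B3LYP-D3(BJ)/def2-SVP, in electronic energy, lowers the barrier, counted from the reactant at its lowest located minimum, by 2.4 kcal/mol, while going from the gas phase to the SMD (solvation model based on density) continuum model of acetonitrile at B3LYP-D3(BJ)/def2-SVP, in electronic energy, lowers the barrier, counted from the reactant at its lowest located minimum, by 2.3 kcal/mol.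

What remains is where the step leads. The path shows a reaction energy of -12.3 kcal/mol in electronic energy between the minima at the two ends of the path at ωB97M-V/def2-TZVP//B3LYP-D3(BJ)/def2-SVP in the gas phase. The geometry's own level has a reaction energy of -15.2 kcal/mol in electronic energy between the minima at the two ends of the path at B3LYP-D3(BJ)/def2-SVP in the gas phase. The calculation adds a reaction energy of -9.8 kcal/mol in electronic energy between the separate, relaxed molecules of the two sides at ωB97M-V/def2-TZVP//B3LYP-D3(BJ)/def2-SVP in the gas phase. The blind forecast of -16.0 kcal/mol for the reaction energy in electronic energy between the separate, relaxed molecules of the two sides at ωB97M-V/def2-TZVP//B3LYP-D3(BJ)/def2-SVP in the gas phase lies 6.2 kcal/mol under the calculated value.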